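Only the structures, the bonds that change, the level and the medium lay before the forecaster. Every number of the calculation lay hidden from it. The step as drawn is `C/[C:8](O)=[CH:9]/[C:3](N)=[C:7](\C)N>>C[C@@:8]1(O)[CH:9]=[C:3](N)[C@:7]1(C)N`. On the left stands an open chain of four carbons. C8 carries a methyl group and a hydroxy group and is double-bonded to C9. C9 bears a single hydrogen and is joined to C3, which carries an amino group and is double-bonded to C7. C7 carries a methyl group and an amino group. On the right, C8-C7 is a new bond, and it closes a four-membered ring of C8, C9, C3 and C7. C3-C7 drops to a single bond, C3-C9 rises to a double bond and C8-C9 drops to a single bond. Every substituent stays on its carbon, and C8 and C7 are stereocentres in the product as drawn.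

The forecaster reasoned that closing the diene to a four-membered ring would cost energy, because a small ring would replace an extended conjugated system. It reasoned that the reactant would be especially well stabilised, with the amino groups on C3 and C7 and the hydroxy group on C8 pushing electron density into the diene. That conjugation was expected to be largely lost in the product, where C8 and C7 would be saturated carbons on a small ring. The step should therefore be clearly endothermic, and the transition state should come late, with the ring nearly formed. Donor groups on the termini were thought to ease the closure somewhat, but the forecaster argued that the loss of conjugation would still set the height of the barrier. The forecaster concluded that C8 and C7 should already stand close together at the transition state.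

How high is the closure? Barriers are counted from the minimum at the reactant end of the path; unless something else is named they are given in electronic energy, in the gas phase, at M06-2X/def2-TZVP//B3LYP-D3(BJ)/def2-SVP. For the closure of the four-membered ring the calculation gives a barrier of 48.2 kcal/mol in electronic energy above the minimum at the reactant end of the path at M06-2X/def2-TZVP//B3LYP-D3(BJ)/def2-SVP in the gas phase. The blind forecast of 38.0 kcal/mol for the barrier in electronic energy above the minimum at the reactant end of the path at M06-2X/def2-TZVP//B3LYP-D3(BJ)/def2-SVP in the gas phase came out 10.2 kcal/mol too low. The whole step comes with a 12.7 kcal/mol reaction energy in electronic energy between the minima at the two ends of the path at M06-2X/def2-TZVP//B3LYP-D3(BJ)/def2-SVP in the gas phase. The transition state of the closure has a single imaginary frequency of 359i cm-1, and along the path the bonds change in one stage.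

How long is the new bond there, and how far have the four bonds come? The bond orders are of Wiberg's kind, in the IAO basis and the charges are IAO charges, at B3LYP-D3(BJ)/def2-SVP. The ring-closing contact appears with C8-C7 measuring 2.25 Å at the transition state. The forecast of 2.12 Å for C8-C7 came out 0.13 Å too short, which counts as a hit. The finished ring has C8-C7 measuring 1.61 Å at the product end of the path.

Next come the two carbons that meet. C7 carries 0.06 e on C7 at the reactant end of the path and 0.07 e on C7 at the transition state. C8 carries 0.23 e on C8 at the reactant end of the path and 0.20 e on C8 at the transition state.

The optimised structure of the transition state presents the ring bond as C8-C7 with a bond order of 0.41. Around it the old chain shows C3-C7 with a bond order of 1.21, C3-C9 with a bond order of 1.46 and C8-C9 with a bond order of 1.27. C8-C7 has covered 43% of the way to its product bond order. The blind forecast that the transition state would be late does not hold: the transition state is central.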